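The bonds to make and to break, by their atom labels, can be read straight off `C1COC(/[C:9](=[CH:6]\COC[CH:8]=[CH2:2])[CH:3]=[CH2:4])O1>>C1COC([C:9]2=[CH:3][CH2:4][CH2:2][C@@H:8]3COC[C@H:6]32)O1`. The step drawn here, read from left to right, is an intramolecular Diels-Alder reaction.

C6-C8 and C4-C2 are the two bonds that have to be made, both between carbons, and neither exists in the starting triene `[CH2:2]=[CH:8]COC/[CH:6]=[C:9](/[CH:3]=[CH2:4])C1OCCO1`. No bond has to be broken outright. What gives way is a set of double bonds: C6-C9 drops to a single bond, C3-C4 drops to a single bond, and C8-C2 drops to a single bond. Between them stands C9-C3, drawn single on the left, which rises to a double bond. The diene is the four-carbon run C6, C9, C3, C4, and the alkene partner is C8 with C2, in the same molecule.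

Now the groups at the reacting atoms. C4 and C2 are bare methylene ends, each with two hydrogens and no substituent. C3 carries one hydrogen. C9 carries no hydrogen: its substituent is a dioxolane ring, a five-membered ring with two oxygens, attached through the carbon that stands between those oxygens, so an acetal carbon sits right next to the diene. C6 carries one hydrogen and a methylene group, and C8 carries one hydrogen and a methylene group. Those two methylene groups are joined through one oxygen atom, so an ether chain of three atoms runs from C6 to C8. That chain joins the diene to the alkene.

Follow the new ring round in the product `[CH:3]1=[C:9](C2OCCO2)[C@@H:6]2COC[C@H:8]2[CH2:2][CH2:4]1`: C9, C3, C4, C2, C8, C6 and back to C9, six carbons, with its one double bond between C9 and C3. The ether chain and C6-C8 close a second ring, a five-membered one of four carbons and one oxygen, which shares C6-C8 with the six-membered ring. The dioxolane ring is carried through untouched on C9, now a carbon of the new double bond, and it stays outside the two fused rings. C6 and C8 were alkene carbons on the left; on the right each is a ring-fusion carbon with one hydrogen, drawn with a defined configuration. C4 and C2 end up as two adjacent methylene groups in the ring.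

Counted from the minimum at the reactant end of the path, the energies are electronic, at B3LYP-D3(BJ)/def2-SVP in the gas phase; how far a bond has come is measured by the share made of its change in Wiberg bond order from end to end of the path. 16.4 kcal/mol up to the saddle point, -41.2 kcal/mol from end to end of the path. At the saddle point C6-C8 measures 2.19 Å (bond order 0.34) and C4-C2 measures 2.34 Å (bond order 0.33). There the two forming bonds have come 33% of their way on the mean; in its class, 166 steps computed alike, the median is 35% and eight of ten lie between 33% and 38%: this step lies at the lower edge of that span, within a point of its end. Halved at the median of their reaction energies, -36.3 kcal/mol, these steps show a median of 34% at the saddle points of the more downhill half and of 37% in the other half: in this class the bonds have come less far at the saddle points of the more downhill steps; this step is of the more downhill half. Its class beside two others computed alike, in the order of their median reaction energies; each gives that median and the median of how far the bonds have come at the saddle points: this step's own class, 166 steps: -36.3 kcal/mol, 35%; 43 steps of the kind a retro-Diels-Alder loss of an alkene from a bicyclooctadiene to an arene: -10.3 kcal/mol, 50%; 210 steps of the kind a Diels-Alder reaction of an azine with an alkene: -7.0 kcal/mol, 42%. On a next step of this step's class allow for 3 points to either side of the class's median: eight of ten or more of its steps lie within that; less far the more downhill that next step is. At the more reliable ωB97M-V/def2-TZVP the median reaction energy for the retro-Diels-Alder loss of an alkene from a bicyclooctadiene to an arene would be about -5 kcal/mol in place of -10.3 kcal/mol. At ωB97M-V/def2-TZVP the median reaction energy for the Diels-Alder reaction of an azine with an alkene would be about -13 kcal/mol in place of -7.0 kcal/mol.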